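In the diene `[CH2:8]=[CH:7]/[CH:1]=[CH:9]/Br` a bromine atom sits on the terminal carbon C9, while the other terminus, C8, is an unsubstituted methylene end. The partner `C[N:6]=[O:5]` carries a methyl group on N6, and O5 bears nothing else. As drawn, two bonds form: C9-N6 closes at the brominated carbon, and C8-O5 closes at the methylene end. C1-C7 rises to a double bond. C9-C1 drops to a single bond, C7-C8 drops to a single bond, and N6-O5 drops to a single bond. The product `CN1OCC=C[C@H]1Br` is a six-membered ring.

The forecaster reasoned that the nitrogen-oxygen double bond is a poor pi bond with low-lying empty orbitals, so that the barrier should be small for a cycloaddition. It expected the bromine to add somewhat to that barrier by damping the nucleophilicity of the diene. For the reaction energy, the forecaster argued that two strong sigma bonds would replace the weak nitroso pi bond and one carbon-carbon pi bond. It thought that the gain would be tempered by the lost conjugation of the diene.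

A convention has to be fixed at this point: barriers are counted from the separated molecules; unless something else is named they are given in electronic energy, in the gas phase, at ωB97M-V/def2-TZVP//B3LYP-D3(BJ)/def2-SVP. For the exo saddle point, the calculation gives a barrier in electronic energy above the separated molecules at ωB97M-V/def2-TZVP//B3LYP-D3(BJ)/def2-SVP in the gas phase that comes to 21.9 kcal/mol. On the height of this climb, the blind forecast of 13.0 kcal/mol for the barrier in electronic energy above the separated molecules at ωB97M-V/def2-TZVP//B3LYP-D3(BJ)/def2-SVP in the gas phase lies 8.9 kcal/mol under the calculated value. The blind forecast of -32.0 kcal/mol for the reaction energy in electronic energy between the separate, relaxed molecules of the two sides at ωB97M-V/def2-TZVP//B3LYP-D3(BJ)/def2-SVP in the gas phase lies 8.1 kcal/mol over the calculated value.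

The same saddle point can be quoted in other kinds of energy. As a start, going from electronic energy to electronic energy with zero-point energy at B3LYP-D3(BJ)/def2-SVP in the gas phase raises the barrier, counted from the separated molecules, by 2.1 kcal/mol. Next, going from electronic energy to enthalpy at B3LYP-D3(BJ)/def2-SVP in the gas phase moves the barrier, counted from the separated molecules, by 1.0 kcal/mol, which counts as about the same. The harmonic free energy yields a barrier in free energy (harmonic, 1 atm) above the separated molecules at ωB97M-V/def2-TZVP//B3LYP-D3(BJ)/def2-SVP in the gas phase that comes to 37.0 kcal/mol. In the treatment of low modes after Grimme, the entropy of each vibration lies between that of a harmonic oscillator and that of a free rotor, the closer to the rotor the softer the vibration, while zero-point energy and enthalpy stay harmonic. With that treatment one obtains a barrier in free energy (low modes after Grimme, 1 atm) above the separated molecules at ωB97M-V/def2-TZVP//B3LYP-D3(BJ)/def2-SVP in the gas phase that comes to 37.1 kcal/mol. With the other standard state the result is a barrier in free energy (low modes after Grimme, 1 M) above the separated molecules at ωB97M-V/def2-TZVP//B3LYP-D3(BJ)/def2-SVP in the gas phase that comes to 35.2 kcal/mol.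

There remains the level of theory, with the geometries unchanged: the barrier in electronic energy above the separated molecules in the gas phase, always with the saddle point and the minima on both sides as optimised at B3LYP-D3(BJ)/def2-SVP, comes to 12.2 kcal/mol at B3LYP-D3(BJ)/def2-SVP, 21.8 kcal/mol at M06-2X/def2-TZVP, 11.5 kcal/mol at PBE0-D3(BJ)/def2-SVP, 18.2 kcal/mol at ωB97X-D/def2-SVP and 21.9 kcal/mol at ωB97M-V/def2-TZVP. Against the level of the geometry, in electronic energy in the gas phase, the change from B3LYP-D3(BJ)/def2-SVP to PBE0-D3(BJ)/def2-SVP//B3LYP-D3(BJ)/def2-SVP moves the barrier, counted from the separated molecules, by 0.7 kcal/mol, which counts as about the same. Further, in electronic energy in the gas phase, the change from B3LYP-D3(BJ)/def2-SVP to ωB97X-D/def2-SVP//B3LYP-D3(BJ)/def2-SVP raises the barrier, counted from the separated molecules, by 6.0 kcal/mol. Finally, in electronic energy in the gas phase, the change from B3LYP-D3(BJ)/def2-SVP to M06-2X/def2-TZVP//B3LYP-D3(BJ)/def2-SVP raises the barrier, counted from the separated molecules, by 9.6 kcal/mol.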